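The groups around the reacting atoms can be read off `O=[N+]([O-])c1ccc([N:1]=[N+:3]=[N-:6])cc1.COC(=O)C[C:8]#[CH:2]>>COC(=O)C[c:8]1[n:1](-c2ccc([N+](=O)[O-])cc2)[n:3][n:6][cH:2]1`. N1 is bonded to a benzene ring that carries a nitro group in the para position, and N3 stands between N1 and the terminal N6. At the other partner, C2 carries a hydrogen, and C8 carries a methylene group attached to a methyl ester group. The new bonds are N1-C8 and N6-C2. The drawn product contains a five-membered ring of three nitrogen atoms and two carbon atoms. The step drawn here, read from left to right, is a 1,3-dipolar cycloaddition of an azide to an alkyne.

How high is the barrier of this step? Does a single number answer that, or does the answer move with the kind of energy and with the level of theory? Here the level is ωB97M-V/def2-TZVP//B3LYP-D3(BJ)/def2-SVP in the gas phase, energies are told in electronic energy and a barrier is measured from the separated molecules, save where something else is named. The calculation finds for this step a barrier of 17.0 kcal/mol in electronic energy above the separated molecules at ωB97M-V/def2-TZVP//B3LYP-D3(BJ)/def2-SVP in the gas phase.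

The kinds of energy can now be taken in turn. With zero-point energy included, the step has a barrier of 17.9 kcal/mol in electronic energy with zero-point energy above the separated molecules at ωB97M-V/def2-TZVP//B3LYP-D3(BJ)/def2-SVP in the gas phase. Set beside the bare electronic energy, the barrier, counted from the separated molecules, moves by 0.9 kcal/mol when electronic energy with zero-point energy takes the place of electronic energy at B3LYP-D3(BJ)/def2-SVP in the gas phase: the two values count as about the same. The enthalpy of activation is the difference in enthalpy between the transition state and the reactants, with zero-point and thermal energy included at constant pressure. For this saddle point the enthalpy entry is a barrier of 17.4 kcal/mol in enthalpy above the separated molecules at ωB97M-V/def2-TZVP//B3LYP-D3(BJ)/def2-SVP in the gas phase. On the same comparison, the barrier, counted from the separated molecules, moves by 0.4 kcal/mol when enthalpy takes the place of electronic energy at B3LYP-D3(BJ)/def2-SVP in the gas phase: the two values count as about the same. The next kind is free energy, which brings a barrier of 31.2 kcal/mol in free energy (harmonic, 1 atm) above the separated molecules at ωB97M-V/def2-TZVP//B3LYP-D3(BJ)/def2-SVP in the gas phase. The barrier, counted from the separated molecules, rises by 14.2 kcal/mol when free energy (harmonic, 1 atm) takes the place of electronic energy at B3LYP-D3(BJ)/def2-SVP in the gas phase. Treating the low modes in another way gives a barrier of 32.2 kcal/mol in free energy (low modes after Grimme, 1 atm) above the separated molecules at ωB97M-V/def2-TZVP//B3LYP-D3(BJ)/def2-SVP in the gas phase. A change of standard state then brings a barrier of 29.3 kcal/mol in free energy (harmonic, 1 M) above the separated molecules at ωB97M-V/def2-TZVP//B3LYP-D3(BJ)/def2-SVP in the gas phase. With both changes in place, the step has a barrier of 30.3 kcal/mol in free energy (low modes after Grimme, 1 M) above the separated molecules at ωB97M-V/def2-TZVP//B3LYP-D3(BJ)/def2-SVP in the gas phase.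

What remains is the level of theory. Level after level on the same structures (the saddle point and the minima on both sides, from B3LYP-D3(BJ)/def2-SVP), the barrier in electronic energy above the separated molecules in the gas phase reads 9.8 kcal/mol at B3LYP-D3(BJ)/def2-SVP, 14.4 kcal/mol at B3LYP-D3(BJ)/def2-TZVP, 16.5 kcal/mol at M06-2X/6-311+G(d,p), 14.6 kcal/mol at ωB97X-D/def2-SVP and 17.0 kcal/mol at ωB97M-V/def2-TZVP. Each of these entries can be held against the level of the geometry itself. In the first comparison, set against B3LYP-D3(BJ)/def2-SVP, B3LYP-D3(BJ)/def2-TZVP//B3LYP-D3(BJ)/def2-SVP raises the barrier, counted from the separated molecules, by 4.6 kcal/mol; both barriers are in electronic energy in the gas phase. In the second, set against B3LYP-D3(BJ)/def2-SVP, M06-2X/6-311+G(d,p)//B3LYP-D3(BJ)/def2-SVP raises the barrier, counted from the separated molecules, by 6.7 kcal/mol; both barriers are in electronic energy in the gas phase. In the third, set against B3LYP-D3(BJ)/def2-SVP, ωB97X-D/def2-SVP//B3LYP-D3(BJ)/def2-SVP raises the barrier, counted from the separated molecules, by 4.8 kcal/mol; both barriers are in electronic energy in the gas phase.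

Where does the step lead? The path ends with a reaction energy that comes to -59.9 kcal/mol in electronic energy between the minima at the two ends of the path at B3LYP-D3(BJ)/def2-SVP in the gas phase. The step closes with a reaction energy that comes to -63.2 kcal/mol in electronic energy between the minima at the two ends of the path at ωB97M-V/def2-TZVP//B3LYP-D3(BJ)/def2-SVP in the gas phase.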